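`COCc1cccc([C:8]#[N+:9][S-:2])c1.[CH:5]#[CH:6]>>COCc1cccc(-[c:8]2[n:9][s:2][cH:6][cH:5]2)c1`

`CCC(=O)c1cccc([C:8]#[N+:9][S-:2])c1.[CH:5]#[CH:6]>>CCC(=O)c1cccc(-[c:8]2[n:9][s:2][cH:6][cH:5]2)c1`

One class holds both reactions shown: taken from left to right as drawn, either one is a 1,3-dipolar cycloaddition of a nitrile sulfide to an alkyne.

The methoxymethyl member and the propanoyl member share their reacting atoms: in each, the left-hand side holds a benzene ring that carries the nitrile sulfide chain C8, N9, S2 through C8, and beside it a separate acetylene molecule, C5 and C6. The right-hand side of each is a single molecule, in which those five atoms have closed into a five-membered ring, attached to the benzene ring through C8. Two bonds are new on the right-hand side: C8-C5 forms and S2-C6 forms. That joins the carbon end of the chain to one acetylene carbon and the sulfur end to the other. No bond is drawn as broken, yet the two triple bonds of the left-hand side are gone: C8-N9 and C5-C6 stand as ring bonds on the right-hand side. The formal charges, positive on N9 and negative on S2, are gone as well. The one changed group is the other substituent on the benzene ring: methoxymethyl in the methoxymethyl member, propanoyl in the propanoyl member. On both sides of both reactions it sits in the same place, meta to the ring carbon that bears C8. It stands on no atom whose bonds change and next to none: three ring carbons lie between it and C8.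

Reaction energies are ranked with their signs, the more negative being the lower, and not ranked at 1.0 kcal/mol or less apart; for both members the reaction energy is taken between the separate, relaxed molecules of the two sides, right-hand side less left-hand side; the four reaction energies are electronic energies, computed at B3LYP-D3(BJ)/def2-SVP; the structures of reactants and products were optimised once, in the gas phase, and both media use them.

For the reaction energy in the gas phase the calculation returns -82.6 kcal/mol for the methoxymethyl member and -83.8 kcal/mol for the propanoyl member; the difference comes to 1.2 kcal/mol, and the lower value belongs to the propanoyl member.

In a conductor-like polarizable continuum model of toluene the methoxymethyl member shows a reaction energy of -80.6 kcal/mol, the propanoyl member one of -81.8 kcal/mol: the propanoyl member is lower in reaction energy by 1.2 kcal/mol.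

The propanoyl member's reaction energy less the methoxymethyl member's equals the energy of an exchange on paper, in which the propanoyl member's reaction runs forwards and the methoxymethyl member's backwards.

As the medium changes, the methoxymethyl member's reaction energy shifts by +2.0 kcal/mol, the propanoyl member's by +2.0 kcal/mol: the difference stays at -1.2 kcal/mol, the same to the tenth.

For this class the count runs over 363 pairs, which draw on 281 reactions: signs aside, the median is 1.8 kcal/mol for a reaction energy's shift and 0.2 kcal/mol for a difference's change, and 0.6 kcal/mol bounds the change in eight pairs out of ten; for the 186 pairs that can be ranked in the gas phase, the ranking in the conductor-like model of toluene is the same in 176, reversed in none and too close to call in 10; this pair is part of that count.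

In the case of one more pair from this class, take the difference as it stands in the gas phase and use that value in the conductor-like model of toluene: eight pairs out of ten stay within 0.6 kcal/mol; in 176 of the 186 ranked pairs the lower member stays the same; for a single reaction energy the median shift is 1.8 kcal/mol, two times the difference's 0.2 kcal/mol or more; what is measured is the change of medium, not the error of the continuum model.

In this pair the difference is the same to the tenth at both settings, within the rule's 0.6 kcal/mol; and the propanoyl member keeps the lower reaction energy from the gas phase to the conductor-like model of toluene.

How often such an estimate holds was counted on some computed cases of the class; for further cases it may hold less often.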